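The case under discussion is drawn as `C1COC([C:5](=[CH2:3])[CH2:1][S:6][C:2]#[N:4])O1>>C1COC([C:5]([CH2:3][N:4]=[C:2]=[S:6])=[CH2:1])O1`. The central alkene carbon C5 carries a five-membered ring with two oxygen atoms, attached through the ring carbon that stands between them. C5 is double-bonded to the methylene end C3 and single-bonded to the methylene C1. C1 bears the sulfur S6, and S6 bears the cyano group, with C2 triple-bonded to N4. As drawn, from left to right, this step is a [3,3]-sigmatropic rearrangement of an allylic cyanate or thiocyanate to an isocyanate or isothiocyanate. Read from the drawing, N4-C3 forms and S6-C1 breaks in the same step. C1-C5 and C2-S6 rise to double bonds, C5-C3 drops to a single bond and C2-N4 drops to a double bond. The reacting atoms C3, C5, C1, S6, C2 and N4 form a ring of six atoms at the transition state.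

From the structures one would expect a concerted pericyclic shift with no charge separation to speak of. The forecaster reasoned that the long, weak bond between sulfur and C1 would make the thiocyanate a good partner for the shift. The forecaster judged that the ring on C5 would have a small effect on the barrier, since it would neither conjugate with the alkene nor block the geometry of the shift. From these points the forecaster inferred a value for the barrier. The forecaster argued that isothiocyanates would be more stable than their thiocyanate isomers, and that the allylic position and the substitution of the alkene would stay essentially unchanged. The step should therefore run downhill.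

Unless something else is named, barriers are counted from the reactant at its lowest located minimum and given in electronic energy, in the gas phase, at ωB97M-V/def2-TZVP//B3LYP-D3(BJ)/def2-SVP. The calculation finds a 27.4 kcal/mol barrier above the reactant at its lowest located minimum, in electronic energy at ωB97M-V/def2-TZVP//B3LYP-D3(BJ)/def2-SVP in the gas phase. As to the climb, the blind forecast of 26.0 kcal/mol for the barrier in electronic energy above the reactant at its lowest located minimum at ωB97M-V/def2-TZVP//B3LYP-D3(BJ)/def2-SVP in the gas phase proved 1.4 kcal/mol too low, which counts as a hit.

One saddle point can be quoted as several barriers, each correct for its own kind of energy. Zero-point energy is the energy that a molecule retains in its lowest vibrational state. With that term in place, the saddle point shows a 27.0 kcal/mol barrier above the reactant at its lowest located minimum, in electronic energy with zero-point energy at ωB97M-V/def2-TZVP//B3LYP-D3(BJ)/def2-SVP in the gas phase. The enthalpy comes next, as a 26.6 kcal/mol barrier above the reactant at its lowest located minimum, in enthalpy at ωB97M-V/def2-TZVP//B3LYP-D3(BJ)/def2-SVP in the gas phase. Free energy brings a 27.8 kcal/mol barrier above the reactant at its lowest located minimum, in free energy (harmonic, 1 atm) at ωB97M-V/def2-TZVP//B3LYP-D3(BJ)/def2-SVP in the gas phase. The low modes after Grimme give a 27.5 kcal/mol barrier above the reactant at its lowest located minimum, in free energy (low modes after Grimme, 1 atm) at ωB97M-V/def2-TZVP//B3LYP-D3(BJ)/def2-SVP in the gas phase. The standard state comes last, with a 27.8 kcal/mol barrier above the reactant at its lowest located minimum, in free energy (harmonic, 1 M) at ωB97M-V/def2-TZVP//B3LYP-D3(BJ)/def2-SVP in the gas phase and a 27.5 kcal/mol barrier above the reactant at its lowest located minimum, in free energy (low modes after Grimme, 1 M) at ωB97M-V/def2-TZVP//B3LYP-D3(BJ)/def2-SVP in the gas phase.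

The path ends in a -3.4 kcal/mol reaction energy between the minima at the two ends of the path, in electronic energy at ωB97M-V/def2-TZVP//B3LYP-D3(BJ)/def2-SVP in the gas phase. The geometry method yields a -11.8 kcal/mol reaction energy between the minima at the two ends of the path, in electronic energy at B3LYP-D3(BJ)/def2-SVP in the gas phase. The step also carries a -4.6 kcal/mol reaction energy between the reactant and the product, each at its lowest located minimum, in electronic energy at ωB97M-V/def2-TZVP//B3LYP-D3(BJ)/def2-SVP in the gas phase. The blind forecast of -7.0 kcal/mol for the reaction energy in electronic energy between the reactant and the product, each at its lowest located minimum at ωB97M-V/def2-TZVP//B3LYP-D3(BJ)/def2-SVP in the gas phase proved 2.4 kcal/mol too low.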